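Notes on this fork: what both paths share comes first. Both start from the same two molecules, `c1ccc(CC[C:1]#[CH:7])cc1` and `C[S:4][OH:5]`. On the carbon side, the triple bond joins C1, which carries the chain of two methylene groups leading to the phenyl ring, to C7, the terminal carbon with its one hydrogen. On the sulfur side, S4 holds a methyl group and O5, and O5 holds H5. Both paths make two new bonds and break one, and the broken bond is O5-H5 each time. H5 leaves oxygen for one alkyne carbon, sulfur attaches to the other, and the triple bond between C1 and C7 becomes a double bond. The sulfur-oxygen link stays, and it is drawn double in both products. Sulfur starts with two neighbours and ends with three: the methyl carbon, oxygen and the new carbon. No bond of the chain or the phenyl ring forms or breaks on either path.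

The fork is the question of which carbon takes sulfur and which takes hydrogen. I'll name each path for the carbon that takes sulfur. The C1 path is drawn as `c1ccc(CC[C:1]#[CH:7])cc1.C[S:4][OH:5]>>C[S@:4]([C:1](CCc1ccccc1)=[CH2:7])=[O:5]`. C1-S4 forms and C7-H5 forms, giving `[CH2:7]=[C:1](CCc1ccccc1)[S@@:4](C)=[O:5]`. There C1 holds sulfur, the chain and the double bond, and C7 ends as a methylene end with its old hydrogen plus the former H5. The C7 path is drawn as `c1ccc(CC[C:1]#[CH:7])cc1.C[S:4][OH:5]>>C[S@:4](/[CH:7]=[CH:1]/CCc1ccccc1)=[O:5]`. C7-S4 forms and C1-H5 forms, giving `C[S@@:4](=[O:5])/[CH:7]=[CH:1]/CCc1ccccc1`. There C7 holds sulfur and its old hydrogen, and C1 holds the chain and the former H5.

Open points to work through. What do the changing bonds look like at each transition state? How high is each barrier, and which of the two is lower? Where do the two transition states differ? Do the two products differ in energy?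

Take the C1 path now. The three bonds to watch are C7-H5, C1-S4 and O5-H5. The optimised structure has lengths of 1.43 Å for C7-H5 and 2.41 Å for C1-S4 and 1.17 Å for O5-H5 at the transition state of the sulfur at more substituted carbon path. A note for reading progress along a bond: the bond orders are of Wiberg's kind, in the IAO basis, at B3LYP-D3(BJ)/def2-SVP. For the hydrogen in transit, O5-H5 and C7-H5 are about equally far along at the transition state of the sulfur at more substituted carbon path.

The C7 path swaps the two carbons, and the bonds to watch become C1-H5, C7-S4 and O5-H5. Here the calculation has lengths of 1.44 Å for C1-H5 and 2.35 Å for C7-S4 and 1.17 Å for O5-H5 at the transition state of the sulfur at less substituted carbon path. For the hydrogen in transit on this side, O5-H5 and C1-H5 are about equally far along at the transition state of the sulfur at less substituted carbon path.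

With both saddle points laid out, the heights come next. The level here is ωB97M-V/def2-TZVP//B3LYP-D3(BJ)/def2-SVP in the gas phase and the kind of energy electronic energy, save where another is named; a barrier is measured from the separated molecules. Going from the sulfur at less substituted carbon path to the sulfur at more substituted carbon path lowers the barrier in electronic energy above the separated molecules at ωB97M-V/def2-TZVP//B3LYP-D3(BJ)/def2-SVP in the gas phase by 2.9 kcal/mol, from 15.4 kcal/mol to 12.5 kcal/mol. For the fork itself, the sulfur at more substituted carbon path is favoured over the sulfur at less substituted carbon path, of the paths computed.

Now the comparison of the two saddle points, one question at a time. Where on its path does each one stand? In the calculation, the transition state is central in both paths. Looking at the three changing bonds as a set, the two paths are about the same in the O5-H5 distance, the mean share of their change in bond order that the three forming and breaking bonds have made and the synchronicity, all at the transition state.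

That leaves the two new contacts to carbon, read across the fork. For the sulfur contact, the C1 path has a C1-S4 distance of 2.41 Å at the transition state of the sulfur at more substituted carbon path, and the C7 path has a C7-S4 distance of 2.35 Å at the transition state of the sulfur at less substituted carbon path. For the hydrogen contact, the C1 path has a C7-H5 distance of 1.43 Å at the transition state of the sulfur at more substituted carbon path, and the C7 path has a C1-H5 distance of 1.44 Å at the transition state of the sulfur at less substituted carbon path.

On to the products, drawn above with sulfur on different carbons. The reaction energy in electronic energy between the separate, relaxed molecules of the two sides at ωB97M-V/def2-TZVP//B3LYP-D3(BJ)/def2-SVP in the gas phase on the sulfur at less substituted carbon path, -30.8 kcal/mol, and that on the sulfur at more substituted carbon path, -30.9 kcal/mol, are about the same.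

One closing look at the two barriers, for comparison with the gap above: the barrier in electronic energy above the separated molecules at B3LYP-D3(BJ)/def2-SVP in the gas phase on the sulfur at more substituted carbon path, 5.9 kcal/mol, is lower than that on the sulfur at less substituted carbon path, 8.4 kcal/mol.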